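Let us put the structures on the board and look at what sits around the atoms that will react. The ring partner is `C[c:9]1[cH:2][cH:1]c(=O)o[cH:7]1`. We see a six-membered ring that holds one oxygen atom and one carbonyl carbon. C1 sits next to that carbonyl carbon, C7 sits next to the ring oxygen, and C9, joined to C7, bears a methyl group. Opposite it we write the alkyne, for the methoxy member `CO[C:4]#[C:8]C`, where C8 carries a methyl group and C4 carries the methoxy group.

The whole change, drawn for that member, is `C[c:9]1[cH:2][cH:1]c(=O)o[cH:7]1.CO[C:4]#[C:8]C>>CO[C:4]1=[C:8](C)[C@H:7]2OC(=O)[C@@H:1]1[CH:2]=[C:9]2C`. Two bonds form, C1-C4 and C7-C8, and the two alkyne carbons end up bridging C1 and C7 across the ring. C2-C9 rises to a double bond. C1-C2 and C9-C7 drop to single bonds. C4 and C8 stay joined in the product, now by a double bond.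

All four members share this ring partner and these changes. The one thing that varies is the group on C4, a carbon that takes up a new bond. Besides the methoxy alkyne we have `C[C:8]#[C:4]Br` for the bromo member, `C[C:8]#[C:4]C(F)(F)F` for the trifluoromethyl member and `C[C:8]#[C:4]SC` for the methylthio member. Two of the groups, methoxy and methylthio, reach C4 through an oxygen or a sulfur atom that carries a methyl group of its own. The bromo member puts a single bromine atom on C4. The trifluoromethyl member puts a carbon on C4, and that carbon bears three fluorine atoms.

The forecaster reasoned from these drawings alone that the ring would respond most strongly to electron-rich partners and could also accept a strongly electron-poor one. The forecaster expected that the methylthio member would have the lowest barrier, because sulfur would be large and polarizable. The forecaster reasoned that methoxy would also donate but would be harder, and that it would come second. The forecaster thought that the trifluoromethyl group would reverse the polarity of the alkyne, and that this member would sit third. The forecaster judged that bromine would give little activation in either direction, and that the bromo member would stand highest.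

Now we turn to numbers, and to what they mean: unless something else is named, an energy here is an electronic energy at ωB97M-V/def2-TZVP on geometries from B3LYP-D3(BJ)/def2-SVP in the gas phase, and a barrier is counted from the complex of the two partners. The blind forecast that the barriers would rise in the order the methylthio member, the methoxy member, the trifluoromethyl member and the bromo member does not hold: in rising order of the barrier in electronic energy above the complex of the two partners at ωB97M-V/def2-TZVP//B3LYP-D3(BJ)/def2-SVP in the gas phase: the methoxy member, 29.7 kcal/mol, and the trifluoromethyl member, 29.7 kcal/mol, about the same; the methylthio member, 30.8 kcal/mol, and the bromo member, 31.1 kcal/mol, about the same. Across the series the calculation finds a range of 1.4 kcal/mol between the lowest and the highest value of the barrier in electronic energy above the complex of the two partners at ωB97M-V/def2-TZVP//B3LYP-D3(BJ)/def2-SVP in the gas phase in the series.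

With the barriers on the board, we go to the geometry of the saddle point. We begin with the new bond at the carbon that carries the varied group. In rising order of the length of C1-C4 at the transition state: the trifluoromethyl member, 2.24 Å, and the methoxy member, 2.26 Å, about the same; the bromo member, 2.30 Å; the methylthio member, 2.44 Å. Does this distance go along with the barrier?

Among the four members, in every pair that differs in both, the lower barrier in electronic energy above the complex of the two partners at ωB97M-V/def2-TZVP//B3LYP-D3(BJ)/def2-SVP in the gas phase goes with the shorter C1-C4 distance at the transition state.

Now we turn to the other new bond, at the carbon that carries the methyl group. In rising order of the length of C7-C8 at the transition state: the methylthio member, 2.11 Å; the bromo member, 2.24 Å, and the methoxy member, 2.24 Å, and the trifluoromethyl member, 2.25 Å, about the same.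

We also want bond orders, and the bond orders are of Wiberg's kind, in the IAO basis, at B3LYP-D3(BJ)/def2-SVP. On that measure, in rising order of the share of its change in bond order that C7-C8 has made at the transition state: the bromo member, 32%, and the methoxy member, 32%, and the trifluoromethyl member, 32%, about the same; the methylthio member, 40%. The bond at C4 we take member by member. C1-C4 stands at 25% of its change in bond order at the transition state of the methylthio member, and C1-C4 stands at 29% of its change in bond order at the transition state of the bromo member. C1-C4 stands at 30% of its change in bond order at the transition state of the methoxy member, and C1-C4 stands at 32% of its change in bond order at the transition state of the trifluoromethyl member. Setting the two new bonds side by side, at the transition state of the methoxy member, C7-C8 and C1-C4 are about equally far along, and C7-C8 and C1-C4 are about equally far along at the transition state of the trifluoromethyl member. For the place on the path as a whole, the transition state is early in all four members.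

Now the reaction energies. In rising order of the reaction energy in electronic energy between the minima at the two ends of the path at ωB97M-V/def2-TZVP//B3LYP-D3(BJ)/def2-SVP in the gas phase: the methoxy member, -40.8 kcal/mol; the bromo member, -39.3 kcal/mol; the trifluoromethyl member, -35.5 kcal/mol; the methylthio member, -34.4 kcal/mol. Does the reaction energy go along with the barrier here?

Among the four members, in three of the four pairs that differ in both, the lower barrier in electronic energy above the complex of the two partners at ωB97M-V/def2-TZVP//B3LYP-D3(BJ)/def2-SVP in the gas phase goes with the lower reaction energy between the minima at the two ends of the path, in the other one with the higher.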